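`C/[CH:4]=[CH:6]/[CH2:3][O:5]/[CH:8]=[CH:1]/C(N)=O`

C1-C4 has to form and O5-C3 has to break in `C/[CH:4]=[CH:6]/[CH2:3][O:5]/[CH:8]=[CH:1]/C(N)=O`. Read along the chain, the atoms run C4, C6, C3, O5, C8, C1, with the methyl group on C4 and the carboxamide group on C1. The rest of the bookkeeping can be read from the drawing: C8-O5 rises to a double bond, C3-C6 rises to a double bond, C1-C8 drops to a single bond and C6-C4 drops to a single bond.

Both paths make and break these very bonds. What separates them is a name: at the transition state the reacting atoms form a ring of six atoms, and that ring is a boat on one path and a chair on the other, with the carboxamide's carbonyl group s-cis to the reacting C1-C8 double bond on both. The drawn products carry the difference too: `[CH2:3]=[CH:6][C@H:4](C)[C@@H:1]([CH:8]=[O:5])C(N)=O` from the boat and `[CH2:3]=[CH:6][C@H:4](C)[C@H:1]([CH:8]=[O:5])C(N)=O` from the chair, with the arrangement at C1 reversed and that at C4 kept.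

What does a sceptic have to ask of this fork? How high is the barrier on each path? Do the two transition states differ in anything besides their shape? Do the two products differ in energy?

Each of these questions needs a number. Heights mean something only once the terms are fixed: energies are given in electronic energy at ωB97M-V/def2-TZVP//B3LYP-D3(BJ)/def2-SVP in the gas phase, unless something else is named, and a barrier is counted from the reactant at its lowest located minimum. Both paths leave from the one reactant, and the height of each can now be put down: from the chair path to the boat path the barrier in electronic energy above the reactant at its lowest located minimum at ωB97M-V/def2-TZVP//B3LYP-D3(BJ)/def2-SVP in the gas phase goes up by 3.4 kcal/mol, from 32.0 kcal/mol to 35.4 kcal/mol. For the fork as a whole, the chair path is favoured over the boat path, of the paths computed.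

A gap between two barriers leaves the saddle points themselves still to be inspected. What is there to compare? Bond progress and charges are the obvious measures, and they too need their terms: the bond orders are of Wiberg's kind, in the IAO basis and the charges are IAO charges, at B3LYP-D3(BJ)/def2-SVP. Laid side by side, the two paths are about the same in the mean share of their change in bond order that the two forming and breaking bonds have made, the charge on C1, the charge on O5, the charge on C3, the charge on C4 and the synchronicity, all at the transition state.

What remains to be asked of each path on its own? Which has moved further, the carbon-oxygen bond that is breaking or the carbon-carbon bond that is forming? At the boat transition state, O5-C3 is further along than C1-C4, and at the chair transition state, O5-C3 is further along than C1-C4. Where along the path do the saddle points stand? The transition state is central in both paths.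

Next come the product sides, with their different arrangements at C1. What energy of reaction belongs to each? The reaction energy in electronic energy between the separate, relaxed molecules of the two sides at ωB97M-V/def2-TZVP//B3LYP-D3(BJ)/def2-SVP in the gas phase on the chair path, -12.7 kcal/mol, and that on the boat path, -12.3 kcal/mol, are about the same.

One check is left: does a gap appear with the functional used for the geometries as well? The barrier in electronic energy above the reactant at its lowest located minimum at B3LYP-D3(BJ)/def2-SVP in the gas phase on the boat path, 29.0 kcal/mol, is higher than that on the chair path, 26.5 kcal/mol.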